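How high is the barrier of the step `CCC[CH2:3][OH:9].C/[N:2]=[CH:5]/c1ccco1>>CCC[CH:3]=[O:9].C[NH:2][CH2:5]c1ccco1`, and what does its transition state look like? The forecaster pictured H3 moving as a hydride from C3 to C5. H9 would move as a proton from O9 to N2 in the same closed loop. No metal would organise that loop, and the forecaster reasoned that only the partial bonds themselves would hold it together.

The step drawn here, read from left to right, is an uncatalysed transfer of two hydrogens from an alcohol to an imine. Partner A is `CCC[CH2:3][OH:9]`, which bears C3, H9, H3 and O9, and partner B is `C/[N:2]=[CH:5]/c1ccco1`, which bears N2 and C5.

The forecaster reasoned that H3 would have to leave a carbon that stabilised a build-up of negative charge poorly, since neither a Lewis acid nor a base would be on hand, but this mistook the polarity: a carbon that loses a hydride becomes more positive, not more negative. The forecaster thought that C5 would be only weakly electrophilic because of the methyl group on N2 and the conjugated furan ring. The furan ring might delocalise charge at C5 and N2, and the propyl chain on C3 might ease the loss of H3 by mild donation. The forecaster judged that neither would replace a catalyst. From this the forecaster reasoned its way to a figure for the barrier.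

The forecaster assumed that trading an alcohol and an imine for an aldehyde and a secondary amine would be close to thermoneutral, so the transition state should sit near the middle of the path. The forecaster expected the proton transfer from O9 to N2 to run somewhat ahead, since nitrogen should be a good proton acceptor. The hydride transfer should be the hard part and should lag. The forecaster expected a modest stretch of O9-H9 and a greater stretch of H3-C3, with a guessed length for each. The forecaster concluded that the transition state should be central.

What follows is electronic energy at ωB97M-V/def2-TZVP on geometries from B3LYP-D3(BJ)/def2-SVP in the gas phase, with each barrier counted from the separated molecules, wherever nothing else is named. The frontier orbitals of the two molecules come first. Partner A offers the HOMO of partner A at -7.2 eV at B3LYP-D3(BJ)/def2-SVP, and partner B offers the LUMO of partner B at -1.2 eV at B3LYP-D3(BJ)/def2-SVP. The gap from the HOMO of partner A to the LUMO of partner B at B3LYP-D3(BJ)/def2-SVP, 6.0 eV, is smaller than the gap from the HOMO of partner B to the LUMO of partner A at B3LYP-D3(BJ)/def2-SVP, 7.5 eV.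

The cost of bending both molecules into the saddle point is the next item. The 71.3 kcal/mol of electronic energy to distort partner A, the 10.6 kcal/mol of electronic energy to distort partner B and the electronic interaction energy of -63.8 kcal/mol between them add up to the barrier of 18.1 kcal/mol in electronic energy above the separated molecules at B3LYP-D3(BJ)/def2-SVP in the gas phase. The height asked for in the question is a barrier of 28.1 kcal/mol above the separated molecules, in electronic energy at ωB97M-V/def2-TZVP//B3LYP-D3(BJ)/def2-SVP in the gas phase. The blind forecast of 33.0 kcal/mol for the barrier in electronic energy above the separated molecules at ωB97M-V/def2-TZVP//B3LYP-D3(BJ)/def2-SVP in the gas phase was 4.9 kcal/mol too high.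

Now the geometry. On the carbon side the calculation starts from H3-C3 measuring 1.11 Å at the reactant end of the path and arrives at H3-C3 measuring 1.28 Å at the transition state. The forecast of 1.38 Å for H3-C3 was 0.10 Å too long, which counts as a hit. On the oxygen side the path runs from O9-H9 measuring 0.98 Å at the reactant end of the path to O9-H9 measuring 1.42 Å at the transition state. The forecast of 1.18 Å for O9-H9 was 0.24 Å too short. The incoming hydrogens appear with H3-C5 measuring 1.54 Å and H9-N2 measuring 1.12 Å. The path ends with H3-C5 measuring 1.12 Å at the product end of the path and H9-N2 measuring 1.02 Å.

How far have the bonds come at the saddle point? The bond orders are of Wiberg's kind, in the IAO basis and the charges are IAO charges, at B3LYP-D3(BJ)/def2-SVP. The bond order of O9-H9 at the transition state, 0.25, is smaller than that of H3-C3, 0.57. H3-C3 stands at 39% of its change in bond order at the transition state, and O9-H9 stands at 71% of its change in bond order. H3-C5 stands at 35% of its change in bond order, and H9-N2 stands at 70% of its change in bond order. Along the path the bonds change in one stage, and along the path O9-H9 changes before H3-C3. The four forming and breaking bonds have made 54% of their change in bond order on average at the transition state. The blind forecast that the transition state would be central holds: the transition state is central.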